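We begin with what the board gives us. The reaction as drawn is `[CH:2]#[N+:5][NH-:9].COC(=O)c1ccc([C:7]#[CH:4])cc1>>COC(=O)c1ccc(-[c:7]2[cH:2][n:5][nH:9][cH:4]2)cc1`. In `[CH:2]#[N+:5][NH-:9]`, a chain of three heavy atoms runs C2, N5, N9. C2 carries one hydrogen, and it is joined to N5 by a triple bond. N5 holds the formal positive charge and has no hydrogen. N9 holds the formal negative charge and one hydrogen. In the other partner, `[CH:4]#[C:7]c1ccc(C(=O)OC)cc1`, the triple bond lies between C4 and C7. C4 is the terminal carbon, with one hydrogen. C7 carries the benzene ring, and the ester group stands on that ring opposite C7.

The step drawn here, read from left to right, is a 1,3-dipolar cycloaddition of a nitrile imine to an alkyne.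

Reading across the arrow, two bonds form: C2-C7 and N9-C4. So the carbon end of the chain goes to the carbon that bears the benzene ring, and the nitrogen end goes to the terminal carbon. On the right we count a five-membered ring with N5 and N9 as neighbours, and the benzene ring and the ester group stand as they did on the left. The triple bonds drawn at C2-N5 and C7-C4 have no counterpart on the right.

Now we fix our terms. Unless something else is named, barriers are counted from the complex of the two partners and given in electronic energy, in the gas phase, at B3LYP-D3(BJ)/def2-SVP. Also, by bond order is meant the Wiberg bond order in the IAO basis.

Two matters stay open for us, and the drawing settles neither. We take them one at a time, marker in hand. Where does the transition state lie? Early or late is judged here by the bond orders: on average the two forming bonds have come 17% of their way at the transition state (early under 40%, late over 60%), which makes it early; the place on the way, in per cent of the stretch, is a second measure. 22% of the stretch of the path in which the bonds change lies before the transition state.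

How high does the transition state stand? The calculation gives an 11.5 kcal/mol barrier in electronic energy above the complex of the two partners at B3LYP-D3(BJ)/def2-SVP in the gas phase. Beside that figure we write a 12.7 kcal/mol barrier in electronic energy above the complex of the two partners at ωB97M-V/def2-TZVP//B3LYP-D3(BJ)/def2-SVP in the gas phase.

Now we walk the path from the reactant end and keep our eyes on C2 and C7, and on N9 and C4. 25% of the way along the stretch of the path in which the bonds change, the electronic energy at B3LYP-D3(BJ)/def2-SVP in the gas phase lies 11.3 kcal/mol above the complex of the two partners; C2-C7 measures 2.31 Å (bond order 0.26), N9-C4 measures 2.30 Å (0.27).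

We move on along the path and stay with the same atoms, C2, C7, N9 and C4. 75% of the way along that stretch, the energy lies at -49.3 kcal/mol; C2-C7 measures 1.67 Å (bond order 0.99), N9-C4 measures 1.76 Å (0.94).

The path goes on beyond the point at 75% of that stretch: the energy there is still 55.7 kcal/mol above the minimum at the product end of the path. For the step as a whole we write a reaction energy of -105.0 kcal/mol in electronic energy between the minima at the two ends of the path at B3LYP-D3(BJ)/def2-SVP in the gas phase.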